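What can be read off the drawing before any energy is known? In `CO[C:1]([O:5][CH2:4][C:9](F)=[CH2:8])=[CH2:3]` the carbon C1 bears a methoxy group, the methylene end C3 and the oxygen O5. O5 is joined to the methylene C4, and C4 to C9, which bears a fluorine and the methylene end C8. On the way to `CO[C:1](=[O:5])[CH2:3][CH2:8][C:9](F)=[CH2:4]`, C3-C8 forms and O5-C4 breaks. C1-O5 rises to a double bond and C4-C9 rises to a double bond, while C3-C1 drops to a single bond and C9-C8 drops to a single bond. At the transition state the reacting atoms form a ring of six atoms, a chair.

How high should the climb be? The forecaster reasoned that the methoxy group on C1 would feed its lone pair into the neighbouring double bond and steady positive charge at C1, which should bring the barrier down. It thought that the fluorine on C9 would steady some negative character there and should help as well. For the reaction energy, the forecaster argued that turning an enol ether oxygen into an ester carbonyl should release much energy, and that the fluorine would change the balance little.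

A number needs a convention: barriers are counted from the reactant at its lowest located minimum; unless something else is named they are given in electronic energy, in the gas phase, at ωB97M-V/def2-TZVP//B3LYP-D3(BJ)/def2-SVP. For this saddle point the calculation finds a barrier in electronic energy above the reactant at its lowest located minimum at ωB97M-V/def2-TZVP//B3LYP-D3(BJ)/def2-SVP in the gas phase that comes to 27.1 kcal/mol. On the height of the climb, the blind forecast of 26.0 kcal/mol for the barrier in electronic energy above the reactant at its lowest located minimum at ωB97M-V/def2-TZVP//B3LYP-D3(BJ)/def2-SVP in the gas phase lies 1.1 kcal/mol under the calculated value and counts as a hit. The blind forecast of -27.0 kcal/mol for the reaction energy in electronic energy between the separate, relaxed molecules of the two sides at ωB97M-V/def2-TZVP//B3LYP-D3(BJ)/def2-SVP in the gas phase lies 11.4 kcal/mol over the calculated value.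

Which kind of energy is meant? With the vibrations counted in, going from electronic energy to electronic energy with zero-point energy at B3LYP-D3(BJ)/def2-SVP in the gas phase lowers the barrier, counted from the reactant at its lowest located minimum, by 1.6 kcal/mol. As for the enthalpy, going from electronic energy to enthalpy at B3LYP-D3(BJ)/def2-SVP in the gas phase lowers the barrier, counted from the reactant at its lowest located minimum, by 1.8 kcal/mol. The free energy of activation is the free energy of the transition state minus that of the reactant, and it is the quantity that enters the rate constant. The harmonic treatment yields a barrier in free energy (harmonic, 1 atm) above the reactant at its lowest located minimum at ωB97M-V/def2-TZVP//B3LYP-D3(BJ)/def2-SVP in the gas phase that comes to 26.2 kcal/mol. Treating the low modes differently leaves a barrier in free energy (low modes after Grimme, 1 atm) above the reactant at its lowest located minimum at ωB97M-V/def2-TZVP//B3LYP-D3(BJ)/def2-SVP in the gas phase that comes to 25.7 kcal/mol. What does the standard state do? The optimised structures then give a barrier in free energy (harmonic, 1 M) above the reactant at its lowest located minimum at ωB97M-V/def2-TZVP//B3LYP-D3(BJ)/def2-SVP in the gas phase that comes to 26.2 kcal/mol.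

What do other levels say on the same geometries? Side by side, the barrier in electronic energy above the reactant at its lowest located minimum in the gas phase, always with the saddle point and the minima on both sides as optimised at B3LYP-D3(BJ)/def2-SVP, comes to 22.6 kcal/mol at B3LYP-D3(BJ)/def2-SVP, 28.0 kcal/mol at M06-2X/6-31G(d), 28.4 kcal/mol at M06-2X/def2-TZVP, 26.0 kcal/mol at ωB97X-D/6-311+G(d,p) and 27.1 kcal/mol at ωB97M-V/def2-TZVP. Against the geometry's own level, in electronic energy in the gas phase, the change from B3LYP-D3(BJ)/def2-SVP to M06-2X/def2-TZVP//B3LYP-D3(BJ)/def2-SVP raises the barrier, counted from the reactant at its lowest located minimum, by 5.8 kcal/mol. And the medium? In the polar continuum, going from the gas phase to the SMD (solvation model based on density) continuum model of acetonitrile at B3LYP-D3(BJ)/def2-SVP, in electronic energy, lowers the barrier, counted from the reactant at its lowest located minimum, by 1.1 kcal/mol. For the other solvent, going from the gas phase to the SMD (solvation model based on density) continuum model of toluene at B3LYP-D3(BJ)/def2-SVP, in electronic energy, moves the barrier, counted from the reactant at its lowest located minimum, by 0.7 kcal/mol, which counts as about the same.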